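Which groups sit on the reacting atoms of `CCC[C:1]#[C:2][CH2:4][N+:5](C)(C)[O-:9]`? C1 carries a propyl chain and is joined by a triple bond to C2. C2 bears no hydrogen and links C1 to C4, a methylene carbon. C4 is bonded to N5, which also carries two methyl groups and O9. N5 has a formal positive charge and O9 a formal negative charge.

What stands on the other side of the arrow? The product is `CCC[C:1](=[C:2]=[CH2:4])[O:9][N:5](C)C`. Its C1, C2 and C4 make a chain of two adjacent double bonds, ending in a methylene group at C4. C1 bears the propyl chain and O9, and O9 links C1 to N5, the nitrogen with the two methyl groups.

As drawn, from left to right, this step is a [2,3] shift of propargylamine N-oxides to O-allenyl hydroxylamines.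

Which bonds are new on the product side, and which are gone? C1-O9 forms, a new bond from the carbon with the propyl chain to the oxygen. C4-N5 breaks, and the methylene carbon parts from the nitrogen.

What becomes of the three carbons between these two events? C2-C4 rises to a double bond. C1-C2, drawn triple in the reactant, is drawn double in the product. N5 and O9 carry no formal charge in the product.

By reaction energy is meant the difference between the reactant and the product, each at its lowest located minimum; one set of geometries, optimised at B3LYP-D3(BJ)/def2-SVP, serves both levels; the comparison is of electronic energies in the gas phase.

The reaction energy of this step is -21.1 kcal/mol at B3LYP/def2-SVP, -19.0 kcal/mol at B3LYP-D3(BJ)/def2-SVP: the reaction energy shifts by +2.1 kcal/mol.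

For this class (36 counted steps), shifts run from +0.5 kcal/mol to +3.1 kcal/mol in eight cases of ten, with a median of +2.6 kcal/mol; not among those counted, this step lies inside that span.

On a further step of the class, the reaction energy at B3LYP-D3(BJ)/def2-SVP is estimated as the one at B3LYP/def2-SVP plus 2.6 kcal/mol; 2.1 kcal/mol is the margin, that span's farthest reach from its median; the margin tells how well the one level can stand in for the other in this class, not how accurate either is; in this class the margin exceeds half of the median shift (2.1 kcal/mol against 2.6 kcal/mol): eight of ten counted steps shift the same way, by anything from +0.5 kcal/mol to +3.1 kcal/mol, so the rule gives the direction rather than the size.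

Applied to this step, the rule turns -21.1 kcal/mol into -18.5 kcal/mol (plus 2.6 kcal/mol); the value computed at B3LYP-D3(BJ)/def2-SVP is -19.0 kcal/mol, 0.5 kcal/mol away, inside the margin; without the median shift the two values lie 2.1 kcal/mol apart. With the geometries unchanged, a better level, ωB97M-V/def2-TZVP, gives this step a reaction energy of -12.7 kcal/mol.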